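`OCc1n[nH][cH:2][n:5]1`

Let us start with the bonds. C2-H2 breaks and N5-H2 forms, and nothing else on the board changes its partners. We draw the reactant `OCc1n[nH][cH:2][n:5]1`, a five-membered ring with three nitrogens and two carbons, one carbon carrying the hydroxymethyl group. C2 is the other ring carbon, the one with a hydrogen on it, and N5 is its direct neighbour in the ring. On its other side C2 is bonded to the nitrogen that already bears a hydrogen. The product is `OCc1n[nH][c-:2][nH+:5]1`: the former H2 now sits on N5, which is drawn with a positive formal charge, and C2 is left with a negative formal charge and two ring nitrogens beside it, each bearing a hydrogen. The whole step on one line is `OCc1n[nH][cH:2][n:5]1>>OCc1n[nH][c-:2][nH+:5]1`.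

So H2 passes from one atom to the atom next door. How high is the saddle point for such a shift between neighbours? And what does the product cost against the reactant? We need a convention here: unless something else is named, an energy here is an electronic energy at B3LYP-D3(BJ)/def2-SVP in the gas phase, and a barrier is counted from the minimum at the reactant end of the path.

For the climb, the optimised structures yield a barrier in electronic energy above the minimum at the reactant end of the path at B3LYP-D3(BJ)/def2-SVP in the gas phase that comes to 74.8 kcal/mol. Across the path, we write down a reaction energy in electronic energy between the minima at the two ends of the path at B3LYP-D3(BJ)/def2-SVP in the gas phase that comes to 25.9 kcal/mol.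

Now we keep those structures and ask what other levels make of them. What is left when the same functional is used with its dispersion term taken off? Single points there come out with a barrier in electronic energy above the minimum at the reactant end of the path at B3LYP/def2-SVP//B3LYP-D3(BJ)/def2-SVP in the gas phase that comes to 74.9 kcal/mol. Set against the level of the geometries, in electronic energy in the gas phase, the change from B3LYP-D3(BJ)/def2-SVP to B3LYP/def2-SVP//B3LYP-D3(BJ)/def2-SVP moves the barrier, counted from the minimum at the reactant end of the path, by 0.1 kcal/mol, which counts as about the same. For the two ends of the path we note a reaction energy in electronic energy between the minima at the two ends of the path at B3LYP/def2-SVP//B3LYP-D3(BJ)/def2-SVP in the gas phase that comes to 26.2 kcal/mol.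

Next comes the remaining level in our set. Its answer for the saddle point is a barrier in electronic energy above the minimum at the reactant end of the path at ωB97M-V/def2-TZVP//B3LYP-D3(BJ)/def2-SVP in the gas phase that comes to 73.6 kcal/mol. The product side comes with a reaction energy in electronic energy between the minima at the two ends of the path at ωB97M-V/def2-TZVP//B3LYP-D3(BJ)/def2-SVP in the gas phase that comes to 24.9 kcal/mol. As for the shift, in electronic energy in the gas phase, the change from B3LYP-D3(BJ)/def2-SVP to ωB97M-V/def2-TZVP//B3LYP-D3(BJ)/def2-SVP lowers the barrier, counted from the minimum at the reactant end of the path, by 1.2 kcal/mol.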